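In `C[C:4](=[O:10])[C:6](c1cccnc1)=[C:8]=[O:2].CO[C:3]#[CH:9]>>CO[c:3]1[c:8](=[O:2])[c:6](-c2cccnc2)[c:4](C)[o:10][cH:9]1`, two new bonds have to be made and no bond has to break entirely: O10-C9 forms, and C8-C3 forms.

As drawn, from left to right, this step is a [4+2] cycloaddition of an alpha-oxoketene with an alkyne to a 4H-pyran-4-one.

No atom is lost: every atom of the two molecules appears in the single product. One molecule is a ketene. Its carbon C8 carries O2 through a double bond and is joined through a second double bond to C6. C6 bears a pyridine ring, attached through a ring carbon that is separated from the ring nitrogen by one further carbon, and it is joined by a single bond to C4. C4 is a ketone carbon, with a methyl group and a double bond to O10. The chain O10, C4, C6, C8 is the four-atom component as drawn, with O10 and C8 as its ends.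

The other molecule is a terminal alkyne. A triple bond joins C3, which bears a methoxy group through its oxygen, to C9, which bears a hydrogen. The two components meet in one orientation: the ketone oxygen O10 bonds to the hydrogen-bearing C9, and the ketene carbon C8 bonds to the methoxy-bearing C3.

Four drawn bonds change their order as well. O10-C4 drops to a single bond. C6-C8 drops to a single bond. C4-C6 rises to a double bond. C9-C3 drops to a double bond.

The product holds a new six-membered ring of one oxygen and five carbons. O10 links C4 to C9 in it, and C8 is now a ring carbonyl carbon bearing O2, between C6 with its pyridine ring and C3 with its methoxy group. C4 retains the methyl group, and C9 retains the hydrogen.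

Both barriers count from the separated molecules, at B3LYP-D3(BJ)/def2-SVP, with geometries and harmonic frequencies of that level, as ideal gases at 298.15 K and 1 atm each; in this class two molecules meet at the saddle point.

A Gibbs free energy of activation adds to the electronic barrier the changes in zero-point energy, thermal enthalpy and, times minus the temperature, entropy.

A correction of +13.3 kcal/mol leads from 19.1 kcal/mol in electronic energy to 32.4 kcal/mol in free energy.

Two molecules become one unit at the saddle point, so free motion turns into vibration: the entropy term alone comes to +13.1 kcal/mol.

239 reactions counted for the class: a median correction of +12.7 kcal/mol, four in five between +11.4 kcal/mol and +13.9 kcal/mol; here it lies inside that range.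

For a further reaction of the class: its electronic barrier plus 12.7 kcal/mol, margin 1.3 kcal/mol: enough in at least four of five counted reactions.

This reaction's own sum, 31.8 kcal/mol, misses the computed 32.4 kcal/mol by 0.6 kcal/mol: inside the margin.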